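Let us put on the board what the forecaster could see, and what stayed hidden. Visible were the two drawn structures, `[H]/N=[C:4](\C)[C:7](=C)/[C:2](C)=[N:8]/N` going to `[H]/N=[C:4](\C)[N:8](N)[C:2](C)=[C:7]=C`, the list of bonds that change, and the kind of number that was asked for. Hidden was every energy, every length and every bond order of the calculation.

We read the drawing ourselves. C4 is an imine carbon that carries a methyl group and is attached to C7. C7 bears a terminal methylene group and is joined to C2. C2 carries a methyl group and is doubly bonded to N8, and N8 holds an amino group. In the product C4 sits on N8. So C4-N8 forms and C7-C4 breaks. In the drawing C2-C7 rises to a double bond, and C2-N8 drops to a single bond, which leaves C7 as the middle carbon of an allene. The reacting atoms C4, C7, C2 and N8 form a ring of four atoms at the transition state.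

Now the reasoning of the forecast. The forecaster pictured the step as a shift of a carbon group from one end of a three-atom unit to the other, with no outside reagent. It reasoned that the migrating carbon would have to bridge both termini of that short unit while still attached at its old place. The forecaster argued that this distortion should be costly, and that giving up the conjugated arrangement of the reactant should add to the cost. From that it expected a high barrier. The forecaster judged the allene product to be the poorer side of the equation, and it inferred that the saddle point should look like the product. It therefore expected a transition state lying late, with the old carbon-carbon bond stretched a long way. The new carbon-nitrogen contact was expected to be still clearly longer than a finished bond.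

We turn to the calculation, geometry first. The migrating carbon starts from a C7-C4 distance of 1.51 Å at the reactant end of the path. At the saddle point the optimised structure has a C7-C4 distance of 1.82 Å at the transition state. On that breaking bond, the forecast of 2.15 Å for C7-C4 is 0.33 Å longer than the calculated value. The other side of the four-membered ring is the new bond, and here we find a C4-N8 distance of 1.54 Å. The bond it is heading for shows a C4-N8 distance of 1.39 Å at the product end of the path. The blind forecast of 1.95 Å for C4-N8 at the transition state is 0.41 Å longer than the calculated value.

Lengths are one ruler, and bond orders are another. A word on conventions: bond orders are Wiberg bond orders in the IAO basis and charges are IAO charges, at B3LYP-D3(BJ)/def2-SVP. The two bonds to C4 come out with a bond order of 0.78 for C4-N8 at the transition state and a bond order of 0.59 for C7-C4. The backbone that carries the shift has a bond order of 1.27 for C2-C7 and a bond order of 1.44 for C2-N8. Put as progress, C4-N8 stands at 69% of its change in bond order, whereas C7-C4 stands at 40% of its change in bond order. Comparing the two, at the transition state, C7-C4 is less advanced than C4-N8. The computed measure of how evenly the changes run is a synchronicity of 0.73 at the transition state, and the path runs in one stage. How far along does the saddle point sit as a whole? By this count, on average the two forming and breaking bonds stand at 55% of their change in bond order at the transition state. As to its place on the path, the blind forecast that the transition state would be late does not hold: the saddle point is central.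

We may also ask where the charge goes. On the nitrogen we see N8 with a charge of -0.18 e at the reactant end of the path and N8 with a charge of 0.00 e at the transition state. The carbon that is left has C7 with a charge of -0.01 e at the reactant end of the path and C7 with a charge of -0.11 e at the transition state. The migrating carbon itself is C4 with a charge of 0.19 e at the reactant end of the path and C4 with a charge of 0.24 e at the transition state.

That leaves the energies, and before we write any on the board we fix the convention: what follows is electronic energy at ωB97M-V/def2-TZVP on geometries from B3LYP-D3(BJ)/def2-SVP in the gas phase wherever nothing else is named, with each barrier counted from the minimum at the reactant end of the path. Between reactant and allene product the calculation finds a 17.2 kcal/mol reaction energy in electronic energy between the minima at the two ends of the path at ωB97M-V/def2-TZVP//B3LYP-D3(BJ)/def2-SVP in the gas phase. The climb to the four-membered saddle point comes out as a 62.7 kcal/mol barrier in electronic energy above the minimum at the reactant end of the path at ωB97M-V/def2-TZVP//B3LYP-D3(BJ)/def2-SVP in the gas phase. For the height, the blind forecast of 50.0 kcal/mol for the barrier in electronic energy above the minimum at the reactant end of the path at ωB97M-V/def2-TZVP//B3LYP-D3(BJ)/def2-SVP in the gas phase lies 12.7 kcal/mol under the calculated value.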